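Start with what sits on the reacting atoms in `C/[N:3]=[C:2](\c1ccc(C#N)cc1)[O:1][c:8]1ccccc1>>C[N:3]([C:2](c1ccc(C#N)cc1)=[O:1])[c:8]1ccccc1`. As drawn, from left to right, this step is a Chapman rearrangement. The left-hand molecule is an aryl imidate, and it is the only molecule drawn on that side. N3 carries a methyl group and is double-bonded to C2. C2 holds N3, O1 and a benzene ring, and that ring has a cyano group para to C2. O1 links C2 to C8, and C8 is the ipso carbon of an unsubstituted phenyl group. O1 and N3 are thus both neighbours of C2, and the phenyl group starts out on O1. The cyano group, its ring and the methyl group stay as drawn on both sides of the arrow. Both sides have the same atoms, so this is an isomerisation: two benzene rings on the left, the same two on the right.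

The changes all lie among O1, C2, N3 and C8. C8-O1 breaks and C8-N3 forms, so the phenyl group ends up on nitrogen, with C8 still in its ring. O1-C2 rises to a double bond. C2-N3 drops to a single bond. What is new on the right is an amide: N3 now bears the methyl group, C2 and the phenyl ring, C2 is a carbonyl carbon that also bears the cyanophenyl ring, and O1 is bonded to C2 alone.

On geometries from B3LYP-D3(BJ)/def2-SVP throughout: electronic energies in the gas phase, with barriers from the reactant at its lowest located minimum. 40.3 kcal/mol at B3LYP/def2-SVP, 40.5 kcal/mol at B3LYP-D3(BJ)/def2-SVP: this step's barrier moves by +0.2 kcal/mol between the two. Of its class 102 steps are computed alike: for them that move has a median of -0.3 kcal/mol, and eight of ten lie between -1.2 kcal/mol and +0.2 kcal/mol: this step lies at the upper edge of that span. The class's median move, -0.3 kcal/mol, is small: what counts on a next step of this class computed alike is the allowance: the barrier at B3LYP/def2-SVP with the median added came within 0.9 kcal/mol of the barrier at B3LYP-D3(BJ)/def2-SVP in eight of ten or more of these steps. This step's own sum, 40.0 kcal/mol, misses its barrier at B3LYP-D3(BJ)/def2-SVP by 0.5 kcal/mol: within the allowance.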